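How high is the barrier when this substituted ring gives up sulfur dioxide, and how far does the answer depend on the kind of calculation?

Start with the groups on and around the reacting atoms, in the step as drawn: `CO[C:6]1=[C:4](C)[CH2:8][S:1](=O)(=O)[CH2:9]1>>CO[C:6]([C:4](C)=[CH2:8])=[CH2:9].O=[S:1]=O`. As drawn, from left to right, this step is a cheletropic loss of sulfur dioxide from a 3-sulfolene to a diene.

The reactant, `CO[C:6]1=[C:4](C)[CH2:8][S:1](=O)(=O)[CH2:9]1`, is a five-membered ring of four carbons and one sulfur. S1 carries two oxygens, each doubly bonded to it. On either side of S1 stands a methylene carbon, C8 on one side and C9 on the other. Each of these bears two hydrogens and no other substituent. The two remaining ring atoms, C4 and C6, are joined by the ring's double bond. C4 is bonded to C8 and bears a methyl group. C6 is bonded to C9 and bears a methoxy group, attached through its oxygen. The two carbons of the double bond therefore differ as drawn, whereas C8 and C9 each carry the same atoms.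

Now the bonds. C8-S1 breaks and C9-S1 breaks, which frees the sulfur with its two oxygens as `O=S=O`. C8-C4 rises to a double bond and C6-C9 rises to a double bond, while C4-C6 drops to a single bond. What is new in the diene `[CH2:8]=[C:4](C)[C:6](=[CH2:9])OC` is an open chain with two terminal methylene carbons, C8 and C9, each now in a double bond. The methyl group remains on C4 and the methoxy group on C6.

Counted from the reactant at its lowest located minimum: electronic energies, gas phase, geometries from B3LYP-D3(BJ)/def2-SVP throughout. The barrier of this step: 29.6 kcal/mol at M06-2X/def2-TZVP; 31.4 kcal/mol at ωB97M-V/def2-TZVP; the move, +1.8 kcal/mol. Its class, 477 steps computed alike, has a median of +2.1 kcal/mol for that change, with eight of ten from +1.7 kcal/mol to +2.7 kcal/mol: this step lies inside that span. Add the class's median to a barrier at M06-2X/def2-TZVP: in eight of ten or more of these steps the sum lay within 0.6 kcal/mol of the barrier at ωB97M-V/def2-TZVP; on a next step of the class allow for as much. For this step too the sum came within the allowance: 31.7 kcal/mol, 0.3 kcal/mol from its barrier at ωB97M-V/def2-TZVP.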